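What could the forecaster see? Only the drawn structures, the list of bonds that change, the method and the question. It saw no number. I start from the same place.

The reaction is `C[C:2]#[N+:8][O-:1].COC(=O)[C:7](SC)=[CH2:4]>>COC(=O)[C@:7]1(SC)[O:1][N:8]=[C:2](C)[CH2:4]1`. I name the two molecules: partner A is `C[C:2]#[N+:8][O-:1]`, which bears O1, C2 and N8, and partner B is `[CH2:4]=[C:7](SC)C(=O)OC`, which bears C4 and C7. In partner A, C2 carries a methyl group and is drawn with a triple bond to N8. N8 bears the formal positive charge, O1 the formal negative one. In partner B, C4 is a plain methylene end. C7 carries the ester group and the methylthio group. Two bonds form. C2-C4 forms, and O1-C7 forms. The product `COC(=O)[C@@:7]1(SC)[CH2:4][C:2](C)=[N:8][O:1]1` is drawn with a ring of five atoms, and C7 ends up with four different neighbours.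

Now the forecaster's reasoning, kept short. The forecaster pictured one transition state in which the three-atom unit of partner A adds across the double bond of partner B. The forecaster thought that the ester group pulls electron density and that the methylthio group gives it. It reasoned that this pairing, along with the methyl group on C2, should bring the barrier down relative to a plain alkene. The substituted carbon C7 was thought to be the more difficult end to reach. The forecaster expected C2-C4 to be the shorter contact at the transition state, and it expected O1-C7 to stay long. Counting from the complex and including the cost of organising two fragments, it guessed its barrier. The forecaster concluded that the transition state should be early, since it expected both new bonds to be long still.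

I go to the geometry. The saddle point is a ring of five reacting atoms, with the ester carbonyl group s-trans to the reacting C4-C7 double bond. I take the carbon-carbon contact, and the optimised structure has C2-C4 measuring 2.13 Å at the transition state. The forecast of 2.18 Å for C2-C4 was 0.05 Å too long, which counts as a hit. For scale, the finished ring shows C2-C4 measuring 1.51 Å at the product end of the path.

Then the oxygen end. Here I find O1-C7 measuring 2.58 Å at the transition state. On this distance, the forecast of 2.55 Å for O1-C7 was 0.03 Å too short, which counts as a hit. The finished ring has O1-C7 measuring 1.45 Å at the product end of the path.

How far have the bonds come? I need a convention for that: by bond order is meant the Wiberg bond order in the IAO basis, by charge the IAO charge, at B3LYP-D3(BJ)/def2-SVP. With it, C2-C4 stands at 32% of its change in bond order at the transition state, and O1-C7 stands at 15% of its change in bond order. I also note that on average the two forming bonds stand at 23% of their change in bond order. The old bonds give the other side of this: the alkene keeps a C4-C7 bond order of 1.55, and partner A keeps a C2-N8 bond order of 2.11. Where the saddle point lies on the path: the blind forecast that the transition state would be early holds: this is an early transition state.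

What does reaching this geometry cost each molecule? Energies need their convention too: unless something else is named, an energy here is a free energy (low modes after Grimme, 1 atm) at B3LYP-D3(BJ)/def2-TZVP on geometries from B3LYP-D3(BJ)/def2-SVP in the gas phase, and a barrier is counted from the complex of the two partners. Splitting the transition state into its two molecules, I see that the electronic distortion energy of partner B at B3LYP-D3(BJ)/def2-SVP in the gas phase, 3.8 kcal/mol, is smaller than that of partner A, 14.9 kcal/mol. Against these stands an electronic interaction energy of -16.0 kcal/mol between the two distorted partners at the transition state at B3LYP-D3(BJ)/def2-SVP in the gas phase.

That leaves the height. Computed for this step is a barrier in free energy (low modes after Grimme, 1 atm) above the complex of the two partners at B3LYP-D3(BJ)/def2-TZVP//B3LYP-D3(BJ)/def2-SVP in the gas phase that comes to 13.4 kcal/mol. As to the height, the blind forecast of 16.5 kcal/mol for the barrier in free energy (low modes after Grimme, 1 atm) above the complex of the two partners at B3LYP-D3(BJ)/def2-TZVP//B3LYP-D3(BJ)/def2-SVP in the gas phase was 3.1 kcal/mol too high.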